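In `C/[N:3]=[N+:5](\C)[N-:6]C(=O)C(F)(F)F` the nitrogen N3 carries a methyl group, the central nitrogen N5 carries a second methyl group and the formal positive charge, and N6 carries the formal negative charge and a trifluoroacetyl group. In `Br[C:8]#[CH:7]` the carbon C8 bears bromine and C7 bears hydrogen. The whole change is drawn as `C/[N:3]=[N+:5](\C)[N-:6]C(=O)C(F)(F)F.Br[C:8]#[CH:7]>>C[N:3]1[N:5](C)[N:6](C(=O)C(F)(F)F)[C:8](Br)=[CH:7]1`. The step drawn here, read from left to right, is a 1,3-dipolar cycloaddition of an azimine to an alkyne. N3-C7 and N6-C8 are the two new bonds, and they close a ring of five atoms. N3-N5 drops to a single bond, and C7-C8 is drawn triple on the left and double on the right.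

From the structures one would expect the trifluoroacetyl group to draw the negative charge of N6 into its carbonyl and to make N6 a poorer terminus. The forecaster reasoned that this should raise the barrier. It reasoned that an alkyne should be a slightly poorer partner than an alkene. The forecaster expected a clearly exothermic reaction energy that would stop short of an extreme value. It reasoned that the product should carry two weak nitrogen-nitrogen single bonds and that the conjugation of the trifluoroacetyl group should be partly lost.

For the numbers, what follows is electronic energy at ωB97M-V/def2-TZVP on geometries from B3LYP-D3(BJ)/def2-SVP in the gas phase wherever nothing else is named, with each barrier counted from the separated molecules. For the climb to the saddle point, the calculation gives a barrier of 13.6 kcal/mol in electronic energy above the separated molecules at ωB97M-V/def2-TZVP//B3LYP-D3(BJ)/def2-SVP in the gas phase. The blind forecast of 20.0 kcal/mol for the barrier in electronic energy above the separated molecules at ωB97M-V/def2-TZVP//B3LYP-D3(BJ)/def2-SVP in the gas phase came out 6.4 kcal/mol too high.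

The two partners also form a complex, a minimum of its own. Counted from that complex, the saddle point carries a barrier of 16.4 kcal/mol in electronic energy above the complex of the two partners at ωB97M-V/def2-TZVP//B3LYP-D3(BJ)/def2-SVP in the gas phase. Counted from the complex of the two partners the barrier in electronic energy at B3LYP-D3(BJ)/def2-SVP in the gas phase is 4.6 kcal/mol higher than counted from the separated molecules. Keep basis-set superposition in mind: with a double-zeta basis, partners that sit close use each other's basis functions, so the complex and the saddle point both come out a few kcal/mol too low relative to the separated molecules.

The next question concerns the level of theory, with the geometries kept as they are. Side by side, the barrier in electronic energy above the separated molecules in the gas phase, always with the saddle point and the minima on both sides as optimised at B3LYP-D3(BJ)/def2-SVP, comes to 7.8 kcal/mol at B3LYP-D3(BJ)/def2-SVP, 6.5 kcal/mol at B3LYP-D3(BJ)/6-31G(d), 15.4 kcal/mol at M06-2X/def2-TZVP, 11.4 kcal/mol at ωB97X-D/def2-SVP and 13.6 kcal/mol at ωB97M-V/def2-TZVP. Taken one at a time against the level of the geometries, going from B3LYP-D3(BJ)/def2-SVP to B3LYP-D3(BJ)/6-31G(d)//B3LYP-D3(BJ)/def2-SVP, in electronic energy in the gas phase, lowers the barrier, counted from the separated molecules, by 1.3 kcal/mol. In the opposite sense, going from B3LYP-D3(BJ)/def2-SVP to M06-2X/def2-TZVP//B3LYP-D3(BJ)/def2-SVP, in electronic energy in the gas phase, raises the barrier, counted from the separated molecules, by 7.6 kcal/mol. A third single-point level completes the series: going from B3LYP-D3(BJ)/def2-SVP to ωB97X-D/def2-SVP//B3LYP-D3(BJ)/def2-SVP, in electronic energy in the gas phase, raises the barrier, counted from the separated molecules, by 3.6 kcal/mol.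

Continuum media come last. In the first of four such treatments, going from the gas phase to a conductor-like polarizable continuum model of acetonitrile at B3LYP-D3(BJ)/def2-SVP, in electronic energy, raises the barrier, counted from the separated molecules, by 3.8 kcal/mol. In the second, going from the gas phase to the SMD (solvation model based on density) continuum model of acetonitrile at B3LYP-D3(BJ)/def2-SVP, in electronic energy, raises the barrier, counted from the separated molecules, by 2.1 kcal/mol. In the third, going from the gas phase to a conductor-like polarizable continuum model of toluene at B3LYP-D3(BJ)/def2-SVP, in electronic energy, raises the barrier, counted from the separated molecules, by 2.3 kcal/mol. In the fourth, going from the gas phase to the SMD (solvation model based on density) continuum model of toluene at B3LYP-D3(BJ)/def2-SVP, in electronic energy, moves the barrier, counted from the separated molecules, by 0.1 kcal/mol, which counts as about the same.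

The step ends with a reaction energy of -53.8 kcal/mol in electronic energy between the minima at the two ends of the path at ωB97M-V/def2-TZVP//B3LYP-D3(BJ)/def2-SVP in the gas phase. The path also carries a reaction energy of -55.0 kcal/mol in electronic energy between the minima at the two ends of the path at B3LYP-D3(BJ)/def2-SVP in the gas phase. The two sides have a reaction energy of -62.8 kcal/mol in electronic energy between the separate, relaxed molecules of the two sides at ωB97M-V/def2-TZVP//B3LYP-D3(BJ)/def2-SVP in the gas phase. The blind forecast of -40.0 kcal/mol for the reaction energy in electronic energy between the separate, relaxed molecules of the two sides at ωB97M-V/def2-TZVP//B3LYP-D3(BJ)/def2-SVP in the gas phase came out 22.8 kcal/mol too high.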